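Let us begin with what the forecaster has in front of it. It has the structures, the bonds that change, the level, the medium and the questions to answer. It has no number from the calculation, so no energy, no distance and no charge reach it. We put the same step on the board: `CC(C)(C)[C:1]#[N+:3][N-:9]C.CC[C:5]#[CH:6]>>CC[c:5]1[n:9](C)[n:3][c:1](C(C)(C)C)[cH:6]1`. As drawn, from left to right, this step is a 1,3-dipolar cycloaddition of a nitrile imine to an alkyne. Partner A is `C[N-:9][N+:3]#[C:1]C(C)(C)C`, which bears C1, N3 and N9, and partner B is `[CH:6]#[C:5]CC`, which bears C5 and C6.

Before anyone estimates anything, we read the drawing atom by atom. In partner A, C1 carries a tert-butyl group and is triply bonded to N3 as drawn. N3 carries the formal plus charge, and N9 carries the formal minus charge and a methyl group. In partner B, C5 carries an ethyl group and is triply bonded to C6, and C6 carries one hydrogen. Two bonds form, C1-C6 and N9-C5. In the product, C1, N3, N9, C5 and C6 make a ring of five atoms. The tert-butyl group stays on C1, the methyl group stays on N9 and the ethyl group stays on C5.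

Now we follow the forecaster from that drawing. The forecaster reasoned that the pi systems would simply redistribute as the ring closes. It concluded that the step should release a great deal of energy. It inferred that the transition state should be early. With an early transition state, both forming distances should be long. The forecaster expected the carbon-carbon contact to be the shorter of the two. The forecaster reasoned that the dipole carbon should have the larger orbital coefficient. It thought that the nitrogen terminus should be less eager to pyramidalize. For the barrier, the forecaster judged nitrile imines to be reactive dipoles and alkynes to be good partners. It guessed its figure for the climb from the complex on those grounds.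

Now we turn to the calculation, and we start with the geometry of the saddle point. The optimised structure has a single imaginary frequency of 314i cm-1. Across the forming ring we write C1-C6 measuring 2.35 Å at the transition state. The forecast of 2.22 Å for C1-C6 came out 0.13 Å too short, which counts as a hit. The second contact comes next on the board, with N9-C5 measuring 2.47 Å. The forecast of 2.52 Å for N9-C5 came out 0.05 Å too long, which counts as a hit. For scale, we also write down where these contacts end: the ring closes with C1-C6 measuring 1.42 Å at the product end of the path and N9-C5 measuring 1.37 Å.

A second measure now goes on the board. By bond order is meant the Wiberg bond order in the IAO basis, by charge the IAO charge, at B3LYP-D3(BJ)/def2-SVP. Between the two partners the calculation has a C1-C6 bond order of 0.22 at the transition state and an N9-C5 bond order of 0.17. On the old framework we write up a C1-N3 bond order of 2.10, an N3-N9 bond order of 1.44 and a C6-C5 bond order of 2.65. Now we put the new bonds on a common scale. C1-C6 has made 17% of its change in bond order, and N9-C5 has made 14% of its change in bond order. The two forming bonds have made 15% of their change in bond order on average. On the look of the saddle point, the blind forecast that the transition state would be early holds: the saddle point is early. At the transition state, C1-C6 and N9-C5 are about equally far along, and the path runs in one stage. The motion across the saddle gives a further view of the two contacts. C1-C6 makes up 64% of the stretching of the two forming bonds in the imaginary mode, and N9-C5 makes up 36% of the stretching of the two forming bonds in the imaginary mode.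

Let us look at the electrons next, beginning at the ends of the dipole. On C1 we set a charge of -0.05 e on C1 at the reactant end of the path beside a charge of 0.02 e on C1 at the transition state. On N9 we set a charge of -0.29 e on N9 at the reactant end of the path beside a charge of -0.24 e on N9 at the transition state. The alkyne ends go up in the same way. For C6 we write a charge of -0.26 e on C6 at the reactant end of the path and a charge of -0.27 e on C6 at the transition state, and for C5 we write a charge of -0.01 e on C5 at the reactant end of the path and a charge of -0.02 e on C5 at the transition state. Counted over whole molecules, partner A has given up 0.05 e of charge at the transition state, and partner B has taken up 0.05 e of charge at the transition state. For the frontier orbitals of the two partners, the gap from the HOMO of partner A to the LUMO of partner B at B3LYP-D3(BJ)/def2-SVP, 6.7 eV, and the gap from the HOMO of partner B to the LUMO of partner A at B3LYP-D3(BJ)/def2-SVP, 6.9 eV, are about the same.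

Only the energies remain, and we have kept them for the end of the board. Unless something else is named, an energy here is an electronic energy at ωB97M-V/def2-TZVP on geometries from B3LYP-D3(BJ)/def2-SVP in the gas phase and a barrier is counted from the complex of the two partners. For the whole step the calculation has a reaction energy that comes to -108.5 kcal/mol between the minima at the two ends of the path, in electronic energy at ωB97M-V/def2-TZVP//B3LYP-D3(BJ)/def2-SVP in the gas phase. The final entry is an 11.5 kcal/mol barrier above the complex of the two partners, in electronic energy at ωB97M-V/def2-TZVP//B3LYP-D3(BJ)/def2-SVP in the gas phase. The blind forecast of 10.0 kcal/mol for the barrier in electronic energy above the complex of the two partners at ωB97M-V/def2-TZVP//B3LYP-D3(BJ)/def2-SVP in the gas phase came out 1.5 kcal/mol too low, which counts as a hit.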